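`CC/[CH:1]=[N+:4](/C)[CH2-:7].Cl[C:8]#[CH:5]`

Five atoms make up the ring in which the bonds change: C1, N4, C7, C8 and C5. The reaction as drawn is `CC/[CH:1]=[N+:4](/C)[CH2-:7].Cl[C:8]#[CH:5]>>CC[C@H:1]1[N:4](C)[CH2:7][C:8](Cl)=[CH:5]1`. The step drawn here, read from left to right, is a 1,3-dipolar cycloaddition of an azomethine ylide to an alkyne.

On the left, C1 carries the ethyl group, a hydrogen and a double bond to N4. N4 bears the methyl group and the positive charge. C7 is a methylene end with the negative charge, and it sits on N4 on both sides of the arrow. The other partner has two carbons joined by a triple bond: C8 holds the chlorine and C5 holds a hydrogen.

On the right, C1 is tied to C5 and C7 to C8, so a ring is closed. Two bonds form, C1-C5 and C7-C8. C1-N4 drops to a single bond, and C5-C8 drops to a double bond. In the product, N4 stands in the ring between C1 and C7, C8 keeps its chlorine and C5 keeps its hydrogen. C1 now holds four different neighbours: the ethyl group, a hydrogen, N4 and C5. The positive charge on N4 and the negative charge on C7 are gone, and the product is neutral.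

Following these atoms takes an energy scale and a measure of bonding. Unless something else is named, barriers are counted from the complex of the two partners and given in electronic energy, in the gas phase, at B3LYP-D3(BJ)/def2-SVP. Bond orders are Wiberg bond orders in the IAO basis.

Where does the transition state lie? The transition state is reached at 16% of the stretch of the path in which the bonds change. Watch C1 and C5, and C7 and C8: 16% into the stretch of the path in which the bonds change, the electronic energy at B3LYP-D3(BJ)/def2-SVP in the gas phase stands at 2.2 kcal/mol above the complex of the two partners; C1-C5 is 2.69 Å long (bond order 0.14), C7-C8 is 2.56 Å long (0.17).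

How high is that barrier? The calculation gives a barrier of 2.2 kcal/mol above the complex of the two partners, in electronic energy at B3LYP-D3(BJ)/def2-SVP in the gas phase. Beside it stands a barrier of 3.4 kcal/mol above the complex of the two partners, in electronic energy at ωB97M-V/def2-TZVP//B3LYP-D3(BJ)/def2-SVP in the gas phase.

How far have the two forming bonds come at the transition state? At the transition state the two forming bonds stand, on average, at 14% of their change in bond order; under 40% counts as early and over 60% as late, so it is early; the per cent of the stretch measures something else, the place on the way. Along the path the bonds change in one stage.

The carbons to keep in view are C1 and C5 on one side of the ring, C7 and C8 on the other. How do C1-C5 and C7-C8 stand toward the close of the stretch? 99% into the stretch of the path in which the bonds change, the electronic energy at B3LYP-D3(BJ)/def2-SVP in the gas phase stands at 72.4 kcal/mol below the complex of the two partners; C1-C5 is 1.67 Å long (bond order 0.93), C7-C8 is 1.53 Å long (0.98).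

The point at 99% of that stretch is not the path's end: its energy stands 15.1 kcal/mol above the minimum at the product end of the path. The step as drawn has a reaction energy that comes to -87.5 kcal/mol between the minima at the two ends of the path, in electronic energy at B3LYP-D3(BJ)/def2-SVP in the gas phase.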